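Notes to self on this step. The forecaster could see the drawn structures and which bonds change, and it could see no calculated number. Here is the reaction: `COc1ccc(cc1-c1ccnc2[nH]c(C3CC[C@@H]([NH:9][CH2:7])CC=3)cc12)F.[CH2:1]=[CH:8]C#N>>C1CC(c2[nH]c3c(c2)c(ccn3)-c2cc(ccc2OC)F)=CC[C@@H]1[NH:9][CH2:7][CH2:1][CH:8]C#N`. In the substrate C7 sits on N9 of the amine. In the acrylonitrile C1 is the terminal alkene carbon and C8 is the alkene carbon bearing the cyano group. In the product C7-C1 is a new bond and C1-C8 falls to a single bond. What happens here is an addition of a carbon radical to an alkene bearing an acceptor group.

The forecaster reasoned that the lone pair on N9 would make the radical at C7 strongly nucleophilic. It expected the cyano group to lower the acceptor orbital of the alkene and to put the largest coefficient of that orbital on C1. Polar matching between the two partners should lower the barrier. The forecaster argued that addition would give up part of the stabilisation that the nitrogen lends the radical, so the barrier should not vanish. A stronger sigma bond in exchange for a pi bond, plus a stabilised radical on C8, should give an early transition state with a long forming bond. The acrylonitrile might also lie against the large aromatic substrate. The forecaster assumed that this contact would stabilise the reactant minimum. Giving up part of it to reach the attacking geometry should add to the barrier. The forecaster concluded with one number for the barrier and one for the C7-C1 distance at the transition state.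

Now the calculation. For everything below, the measure is gas-phase electronic energy, from the complex of both partners. Geometries and energies are those of OrbMol v2 (a neural network potential).

The addition has a barrier of 2.9 kcal/mol. The blind guess of 6.0 kcal/mol for the barrier turned out 3.1 kcal/mol too high. Next comes a reaction energy of -20.5 kcal/mol between the two end minima. Just one starting conformer and arrangement of the partners was followed.

On to the geometry, one bond at a time. The alkene bond shows C1-C8 at 1.33 Å at the reactant end of the path, a C1-C8 distance of 1.36 Å in the transition structure and a C1-C8 distance of 1.49 Å at the product end of the path. The bond from the amine nitrogen shows N9-C7 of length 1.38 Å at the start of the path, an N9-C7 distance of 1.36 Å in the transition state and an N9-C7 distance of 1.45 Å in the path's last minimum. That leaves the new bond, with C7-C1 at 1.55 Å at the end of the path and a C7-C1 distance of 2.39 Å in the transition state. The forecast of 2.35 Å for C7-C1 proved 0.04 Å too short. The potential was fitted to ωB97M-V in def2-TZVPD.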